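`CCOC(=O)/[C:6]([CH3:8])=[CH:9]/[C:3](C)=[N:5]/C`

One swap only: the group on C6 is ethoxycarbonyl in one member and chloro in the other, and the rest of the molecule stays as it is. The ethoxycarbonyl member as drawn: `CCOC(=O)/[C:6]([CH3:8])=[CH:9]/[C:3](C)=[N:5]/C>>CCOC(=O)[C:6](=[CH2:8])/[CH:9]=[C:3](/C)[NH:5]C`. The chloro member starts from `C/[N:5]=[C:3](C)/[CH:9]=[C:6](/Cl)[CH3:8]` and runs through the same atoms.

Reading the drawing: H8 sits on the methyl carbon C8 and ends up on N5. H8-C8 breaks and H8-N5 forms in the same step. C8-C6 rises to a double bond, C6-C9 drops to a single bond, C9-C3 rises to a double bond, and C3-N5 drops to a single bond. The methyl on C3 and the methyl on N5 stay put in the drawing, and C8 ends as a methylene end.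

Where is the swap relative to all this? C6 is bonded directly to C8, the carbon that gives up H8. The varied group therefore sits next to an atom that loses a bond. N5 lies at the other end of the chain, reached through C9 and C3.

Open questions for these notes: does the swap touch the barrier, and in which direction? What do the two transition states look like, bond by bond? Where does each step end?

Barrier now. What follows is electronic energy at ωB97M-V/def2-TZVP on geometries from B3LYP-D3(BJ)/def2-SVP in the gas phase, with each barrier counted from the reactant at its lowest located minimum, wherever nothing else is named. In the calculation, from the ethoxycarbonyl member to the chloro member the barrier in electronic energy above the reactant at its lowest located minimum at ωB97M-V/def2-TZVP//B3LYP-D3(BJ)/def2-SVP in the gas phase goes down by 1.8 kcal/mol, from 27.8 kcal/mol to 26.0 kcal/mol.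

On to the saddle points. The bond orders are of Wiberg's kind, in the IAO basis and the charges are IAO charges, at B3LYP-D3(BJ)/def2-SVP. The group stands next to C8. The bond to ask about is H8-C8, then H8-N5. How do these two compare within the ethoxycarbonyl member? H8-C8 and H8-N5 are about equally far along at the transition state of the ethoxycarbonyl member. As for the position along the path, the transition state is central in both members. Setting the pair side by side, the two members are about the same in the share of its change in bond order that H8-N5 has made, the share of its change in bond order that H8-C8 has made, the charge on H8 and the charge on N5, all at the transition state.

That leaves the carbon beside the swap. In the calculation C8 carries -0.45 e on C8 at the transition state of the ethoxycarbonyl member, against -0.47 e on C8 at the transition state of the chloro member.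

Where does each step end? Both products have the former H8 on N5 and the methylene end at C8. For these two products, the reaction energy in electronic energy between the reactant and the product, each at its lowest located minimum at ωB97M-V/def2-TZVP//B3LYP-D3(BJ)/def2-SVP in the gas phase for the ethoxycarbonyl member, 3.4 kcal/mol, and that for the chloro member, 3.1 kcal/mol, are about the same.

On a second look at the two barriers, the barrier in electronic energy above the reactant at its lowest located minimum at B3LYP-D3(BJ)/def2-SVP in the gas phase for the ethoxycarbonyl member, 23.7 kcal/mol, is higher than that for the chloro member, 22.2 kcal/mol.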